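A: In `Nc1nc[n:3]c2c1c(C#N)cn2O[C@@H]1O[C@@H]([C@H]([C@H]1O)O)CO.[CH2:2]([Br:8])C=C>>n1c[n+:3]([CH2:2]C=C)c2n(cc(c2c1N)C#N)O[C@H]1[C@H](O)[C@H](O)[C@@H](CO)O1.[Br-:8]`, N3-C2 forms and C2-Br8 breaks.

B: What kind of step does that make it?

A: The step is a halide displacement at carbon by the ring nitrogen of a pyridine-type heteroarene.

B: Then look at the reacting atoms. What does C2 carry?

A: C2 carries Br8, two hydrogens and the vinyl group. On the other side, N3 is a ring atom, bonded to an unsubstituted ring carbon and to a fusion carbon.

B: What lies next to N3?

A: That fusion carbon also bears the ring nitrogen of the fused ring, and this nitrogen carries the oxygen that links it to the hydroxylated ring. The amino group stands on the same ring as N3, and the cyano group stands on the fused ring.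

B: And the drawn product?

A: In the product, N3 bears the allyl group and a formal positive charge, and Br8 stands apart as bromide.

B: So the open questions concern the saddle point. What are the lengths of the two bonds, and does N3 stand opposite Br8 across C2?

A: The allyl bromide has C2-Br8 measuring 1.97 Å at the reactant end. The saddle point shows N3-C2 measuring 2.00 Å and C2-Br8 at 2.65 Å at the saddle. The product has N3-C2 at 1.51 Å at the path's product end.

B: And the angle at C2?

A: The optimised structure shows N3-C2-Br8 at 165° at the transition state.

B: What about the bond orders?

A: Note that GFN2-xTB provided both the charges and the Wiberg bond orders. The saddle point has an N3-C2 bond order of 0.35 in the transition structure and a C2-Br8 bond order of 0.41.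

B: Which partner gives electrons?

A: In the calculation, the substrate has given up charge at the transition state, and the allyl bromide has taken up charge at the transition state.

B: How high is the climb?

A: For the energy, the zero is the two partners' complex, in gas-phase electronic energy, if nothing else is said. The coordinates and energies are those of a neural network potential named OrbMol v2. For this step, the climb comes out as a barrier of 26.6 kcal/mol. The barrier belongs to a single initial conformer. The potential was fitted to ωB97M-V with def2-TZVPD.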